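Two bonds to hydrogen have to be made and two have to be broken in `[CH3:9][OH:4].C[C@H](C(F)(F)F)[CH:2]=[O:3]>>[CH2:9]=[O:4].C[C@H](C(F)(F)F)[CH2:2][OH:3]`: H9-C2 and H4-O3 form, while H9-C9 and O4-H4 break.

As drawn, from left to right, this step is an uncatalysed transfer of two hydrogens from an alcohol to a carbonyl group.

The alcohol is methanol, `CO`, and the carbonyl partner is the aldehyde `C[C@@H](C=O)C(F)(F)F`. The products are formaldehyde, `C=O`, and the primary alcohol `C[C@@H](CO)C(F)(F)F`. All four species are neutral as drawn, and only the two reactant molecules appear on the left-hand side.

In methanol, C9 carries H9 and two further hydrogens, and it is joined by a single bond to O4, which carries H4. C9 bears no carbon substituent, so the groups around this reacting carbon are its hydrogens and the hydroxyl group.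

In the aldehyde, C2 is the carbonyl carbon, doubly bonded to O3. C2 also carries one hydrogen and one carbon substituent. That neighbouring carbon is a stereocentre, and it bears a hydrogen, a methyl group and a trifluoromethyl group. The trifluoromethyl carbon stands two bonds from C2, and each of its three fluorines stands three bonds from C2. O3 has no other substituent.

Now the atoms can be followed across the arrow. H9 passes from carbon to carbon, from C9 to C2. H4 passes from oxygen to oxygen, from O4 to O3. In the same step, C9-O4 rises to a double bond and C2-O3 drops to a single bond. C9 ends as the carbon of formaldehyde, with its two remaining hydrogens. C2 ends as a methylene carbon, carrying the former H9 and the hydrogen it already had, and O3 ends as a hydroxyl oxygen carrying the former H4.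

The two roles are thus exchanged: the carbonyl group now stands on the one-carbon molecule, and the hydroxyl group on the four-carbon molecule. The stereocentre next to C2 keeps its substituents and its drawn configuration, and none of its bonds is among those that change. The drawn structures fix what differs between the two ends of the step; how the four bonds stand at the saddle point lies beyond them.

At B3LYP-D3(BJ)/def2-SVP in the gas phase: electronic energies, counted from the complex of the two partners; a bond's progress is the share made of its change in Wiberg bond order between the path's two ends. The barrier comes to 29.6 kcal/mol, the reaction energy to +4.3 kcal/mol. At the saddle point H9-C2 measures 1.34 Å (bond order 0.47), H4-O3 measures 1.19 Å (bond order 0.43), H9-C9 measures 1.35 Å (bond order 0.46) and O4-H4 measures 1.19 Å (bond order 0.44). 50%: so far, on the mean, the four forming and breaking bonds have come at the saddle point; over 93 steps of the class, computed alike, the median is 51%, and the middle eight tenths run from 48% to 53%: this step lies inside that span. Halved at the median of their reaction energies, +5.8 kcal/mol, these steps show a median of 50% at the saddle points of the less uphill half and of 52% in the other half: in this class the bonds have come less far at the saddle points of the less uphill steps; this step is of the less uphill half. Three classes, computed alike and ordered by their median reaction energies, each with that median and, behind it, the median of how far the bonds have come at its saddle points: a 1,3-dipolar cycloaddition of an azomethine imine to an alkene, 126 steps: -37.4 kcal/mol, 31%; a 1,3-dipolar cycloaddition of a diazo compound to an imine, 53 steps: -14.6 kcal/mol, 37%; this step's class, 93 steps: +5.8 kcal/mol, 51%. Within 3 points of the median of this step's class: there lie eight of ten or more of its steps, and so much a next step of the class has to allow for; less far the less uphill that next step is.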